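Which bonds change in `Cl[C:1]#[N+:7][O-:9].C=CCOC(=O)[CH:2]=[CH2:3]>>C=CCOC(=O)[C@@H:2]1[C:1](Cl)=[N:7][O:9][CH2:3]1`, and how high is the barrier of this step?

The bonds change in a ring of five atoms at the transition state: C1, N7 and O9 from the chlorine-bearing chain, C2 and C3 from the alkene. At the transition state the ester carbonyl group is s-trans to the reacting double bond C2-C3. Now the reactants as drawn. In `[O-:9][N+:7]#[C:1]Cl` the chlorine stands on C1, C1 is triple-bonded to N7, and N7 is singly bonded to O9; N7 bears a formal positive charge and O9 a formal negative one. The two ends of this chain are C1 and O9. In `C=CCOC(=O)[CH:2]=[CH2:3]` the reacting double bond is C2-C3: C2 carries a hydrogen and the ester group, and C3 is the methylene end. The ester oxygen leads on to an allyl group, whose own carbon-carbon double bond stays as drawn.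

C1 bonds to C2, the carbon with the ester group, and O9 bonds to C3, the methylene end. In `C=CCOC(=O)[C@H:2]1[CH2:3][O:9][N:7]=[C:1]1Cl` the ring as drawn has five members, in the sequence C1, N7, O9, C3, C2. C1 keeps its chlorine and now has a double bond to N7, the formal charges on N7 and O9 are gone, and C2 is a stereocentre, drawn in one configuration. The ester group stands on the ring carbon next to C1, and the ring oxygen O9 is bound to N7 and C3.

What remains is the height of the barrier of this step. Each number in a solvent rests on single points at the gas-phase geometries, in electronic energy at B3LYP-D3(BJ)/def2-SVP, and is set against the gas phase; the barrier is counted from the complex of the two partners; up to 0.5 kcal/mol counts as about the same. For the saddle point between these structures, the calculation gives a barrier of 9.7 kcal/mol in the gas phase. C2 keeps its hydrogen and its ester group in this step. For acetonitrile, the conductor-like model raises the barrier by 0.6 kcal/mol; SMD leaves it unchanged to the tenth of a kcal/mol: the second counts as about the same as in the gas phase. For toluene, the conductor-like model raises the barrier by 0.3 kcal/mol; SMD raises it by 0.1 kcal/mol: both count as about the same as in the gas phase. Between the two solvents in the conductor-like model the barrier differs by 0.3 kcal/mol, which counts as about the same. By charge is meant the IAO charge. The labelled atoms are C1, N7 and O9 of the chain and C2 and C3 of the alkene: C1-C2 and O9-C3 form, C1-N7 drops to a double bond, C2-C3 drops to a single bond, and O9-N7 is drawn single on both sides. At the transition state the labelled atoms bear 0.22 e less charge, signs aside, than at the reactant end of the path. Take 100 steps computed alike whose labelled atoms bear over 0.10 e less charge, signs aside, at the transition state: acetonitrile in the conductor-like model lowers the barrier in 31 of them, leaves it about the same in 36 and raises it in 33; this step is among the 33 with the higher barrier; in SMD acetonitrile leaves this step's barrier about the same.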